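`C[N:4]([C:8](c1cccc([N+](=O)[O-])c1)=[O:1])[SiH:5](C)C>>C/[N:4]=[C:8](\c1cccc([N+](=O)[O-])c1)[O:1][SiH:5](C)C`

`C[N:4]([CH:8]=[O:1])[SiH:5](C)C>>C/[N:4]=[CH:8]/[O:1][SiH:5](C)C`

The pair shown is made of two reactions of a single class: from left to right as drawn, a 1,3-shift of a silyl group from nitrogen to oxygen each time.

One group separates the two reactions: C8 carries a 3-nitrophenyl group in the 3-nitrophenyl member and a hydrogen atom in the hydrogen member. On the left-hand side of each reaction stands an amide in which N4 bears a methyl group and a dimethylsilyl group, attached through Si5, while C8 is joined to N4 by a single bond and to O1 by a double bond. On the right-hand side of each stands an open-chain isomer in which Si5 is attached to O1, O1 to C8 by a single bond, and C8 to N4 by a double bond. In both members, the right-hand side has the Si5-O1 bond, which is absent from the left-hand side, and the Si5-N4 bond is lost. C8-O1 drops to a single bond, and N4-C8 rises to a double bond. On each side the varied group stands on C8, an atom of these two bonds, and next to N4 and O1, the two atoms between which Si5 changes its attachment. In the 3-nitrophenyl member a ring carbon is bonded to C8, and the nitro group stands further off, meta to that ring carbon.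

Which member has the lower, that is the more negative, reaction energy is said only for differences above 1.0 kcal/mol; what is compared throughout is the electronic reaction energy in the gas phase; for both members the reaction energy is taken between the reactant and the product, each at its lowest located minimum, right-hand side less left-hand side; at neither level is a structure relaxed again: reactants and products stand as optimised at B3LYP-D3(BJ)/def2-SVP.

The 3-nitrophenyl member's reaction energy at B3LYP/def2-SVP amounts to 2.0 kcal/mol, the hydrogen member's to 3.4 kcal/mol, so that the 3-nitrophenyl member lies 1.4 kcal/mol lower.

At B3LYP-D3(BJ)/def2-SVP, 3.4 kcal/mol is computed as the reaction energy of the 3-nitrophenyl member, 4.7 kcal/mol as that of the hydrogen member, so that the 3-nitrophenyl member lies 1.3 kcal/mol lower.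

The difference, the hydrogen member's reaction energy less the 3-nitrophenyl member's, is what a formal exchange would cost or give: the hydrogen member's reaction forwards together with the 3-nitrophenyl member's backwards.

On going from B3LYP/def2-SVP to B3LYP-D3(BJ)/def2-SVP the reaction energy of the 3-nitrophenyl member shifts by +1.4 kcal/mol, the one of the hydrogen member by +1.3 kcal/mol: the difference goes from +1.4 kcal/mol to +1.3 kcal/mol, a change of 0.1 kcal/mol.

For 244 pairs from 171 reactions of the class, the median shift of a reaction energy is 1.9 kcal/mol in size, the median change of a difference 0.2 kcal/mol; eight in ten differences change by 0.5 kcal/mol or less; of 115 pairs with a lower member at B3LYP/def2-SVP, that member is still the lower at B3LYP-D3(BJ)/def2-SVP in 104, the other one in none, and the call is too close in 11; that count includes this pair.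

On a further pair from this class, carry the difference at B3LYP/def2-SVP over unchanged; eight times out of ten the difference at B3LYP-D3(BJ)/def2-SVP lies within 0.5 kcal/mol of that; in 104 of the 115 ranked pairs the lower member stays the same; the 0.2 kcal/mol of a difference compares with 1.9 kcal/mol for a reaction energy on its own: at least double; what is measured is the change of level, not the error of either level.

This pair's own difference changes by 0.1 kcal/mol between the two settings, within the rule's 0.5 kcal/mol; the ranking is the same both times: the 3-nitrophenyl member lies lower at B3LYP/def2-SVP and at B3LYP-D3(BJ)/def2-SVP.

How often such an estimate holds was counted on some computed cases of the class; for further cases it may hold less often.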